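In `CS[C:5](=[S:3])[O:7][CH2:1]/[CH:2]=[CH:6]/c1cc(F)cc(F)c1>>CS[C:5]([S:3][C@H:6](c1cc(F)cc(F)c1)[CH:2]=[CH2:1])=[O:7]`, the left side shows C5 bearing a methylthio group, a double bond to S3 and a single bond to O7. O7 links C5 to the methylene carbon C1, C1 is attached to C2, and C2 is double-bonded to C6, the carbon that carries the difluorophenyl ring. On the right side, C6 still carries that ring, now with S3 as a new neighbour and with C2 as the inner carbon of a vinyl group ending in C1, while C5 keeps its methylthio group and has a double bond to O7. The step drawn here, read from left to right, is a [3,3] rearrangement of an O-allylic thiono compound to the S-allylic thiolo compound, drawn as one step. The drawing asks for one new bond and the loss of one old one: S3-C6 forms and O7-C1 breaks. Around them the double bonds move: C5-O7 rises to a double bond, S3-C5 drops to a single bond, C1-C2 rises to a double bond and C2-C6 drops to a single bond. The atoms S3, C5, O7, C1, C2 and C6 carry all of these changes. In the calculation, the reacting atoms form a ring of six atoms at the transition state, and its shape is a boat.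

The setting, unless another is named: electronic energy, B3LYP-D3(BJ)/def2-SVP, the gas phase, with a barrier measured from the minimum at the reactant end of the path. Here, by bond order is meant the Wiberg bond order in the IAO basis. The atoms to look at along the path are S3, C6, O7 and C1. Once 26% of the stretch of the path in which the bonds change lies behind, the electronic energy at B3LYP-D3(BJ)/def2-SVP in the gas phase has come to 23.5 kcal/mol above the minimum at the reactant end of the path; S3-C6 measures 2.75 Å (bond order 0.16), O7-C1 measures 1.90 Å (0.46). Where does the transition state lie? The transition state is reached at 35% of the stretch of the path in which the bonds change. How high is the barrier to it? The calculation gives a 24.2 kcal/mol barrier above the minimum at the reactant end of the path, in electronic energy at B3LYP-D3(BJ)/def2-SVP in the gas phase. Beside it stands a 30.5 kcal/mol barrier above the minimum at the reactant end of the path, in electronic energy at ωB97M-V/def2-TZVP//B3LYP-D3(BJ)/def2-SVP in the gas phase.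

Do S3-C6 and O7-C1 change together or one after the other? Along the path O7-C1 changes before S3-C6. Along the path the bonds change in one stage. Which of the two has come further at the transition state? At the transition state, O7-C1 is further along than S3-C6.

Then S3-C6 and O7-C1 are read once more. Once 96% of the stretch of the path in which the bonds change lies behind, the electronic energy at B3LYP-D3(BJ)/def2-SVP in the gas phase has come to 10.5 kcal/mol above the minimum at the reactant end of the path; S3-C6 measures 2.04 Å (bond order 0.82), O7-C1 measures 2.67 Å (0.02). The path goes on beyond the point at 96% of that stretch: the energy there is still 14.1 kcal/mol above the minimum at the product end of the path. The step has a reaction energy that comes to -3.6 kcal/mol between the minima at the two ends of the path, in electronic energy at B3LYP-D3(BJ)/def2-SVP in the gas phase.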